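`C/[N:4]=[N+:2](\C)[N-:3]c1c(F)c(F)c(F)c(F)c1F.Cl[C:6]#[CH:5]`

Student: How far does the barrier of this step differ from one level of theory to the next?

Tutor: Start with the ring in which the bonds change. At the saddle point the reacting atoms form a ring of five: N4, N2 and N3 from one molecule, C5 and C6 from the other. Here is the step as drawn: `C/[N:4]=[N+:2](\C)[N-:3]c1c(F)c(F)c(F)c(F)c1F.Cl[C:6]#[CH:5]>>C[N:4]1[N:2](C)[N:3](c2c(F)c(F)c(F)c(F)c2F)[C:6](Cl)=[CH:5]1`.

The step drawn here, read from left to right, is a 1,3-dipolar cycloaddition of an azimine to an alkyne.

Read the left side atom by atom. N4, N2 and N3 make a chain, with a double bond between N4 and N2, a formal plus charge on N2 and a formal minus charge on N3. N4 and N2 each carry a methyl group, and N3 carries the pentafluorophenyl group. In the other molecule, C6 carries the chlorine and C5 carries the hydrogen, with a triple bond between them. Two bonds form: N4-C5 and N3-C6. These close a five-membered ring in the product, where N4-N2 drops to a single bond and C5-C6 is drawn as a double bond.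

The saddle point and the minima on both sides were optimised at B3LYP-D3(BJ)/def2-SVP in the gas phase, and every other level here is a single point on those geometries. What does each change of level do to the barrier of this one saddle point, and how high is the barrier at each level? Energies are given in electronic energy at B3LYP-D3(BJ)/def2-SVP in the gas phase, unless something else is named, and a barrier is counted from the separated molecules.

Take the shifts one at a time. The first level on our way keeps the basis set and carries a functional name without the dispersion term. In electronic energy in the gas phase, the change from B3LYP-D3(BJ)/def2-SVP to B3LYP/def2-SVP//B3LYP-D3(BJ)/def2-SVP raises the barrier, counted from the separated molecules, by 8.3 kcal/mol. The next level keeps the functional name and changes the basis set. In electronic energy in the gas phase, the change from B3LYP-D3(BJ)/def2-SVP to B3LYP-D3(BJ)/6-31G(d)//B3LYP-D3(BJ)/def2-SVP moves the barrier, counted from the separated molecules, by 0.9 kcal/mol, which counts as about the same. Two levels remain, each with a new functional name and a new basis set. For the first of these, in electronic energy in the gas phase, the change from B3LYP-D3(BJ)/def2-SVP to M06-2X/def2-TZVP//B3LYP-D3(BJ)/def2-SVP raises the barrier, counted from the separated molecules, by 7.4 kcal/mol. For the second, in electronic energy in the gas phase, the change from B3LYP-D3(BJ)/def2-SVP to PBE0-D3(BJ)/def2-TZVP//B3LYP-D3(BJ)/def2-SVP raises the barrier, counted from the separated molecules, by 4.0 kcal/mol.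

Now the barriers themselves, beginning at the geometry's own level and then in the same order. The barrier in electronic energy above the separated molecules in the gas phase, always with the saddle point and the minima on both sides as optimised at B3LYP-D3(BJ)/def2-SVP, comes to 12.5 kcal/mol at B3LYP-D3(BJ)/def2-SVP, 20.8 kcal/mol at B3LYP/def2-SVP, 11.6 kcal/mol at B3LYP-D3(BJ)/6-31G(d), 19.9 kcal/mol at M06-2X/def2-TZVP and 16.5 kcal/mol at PBE0-D3(BJ)/def2-TZVP.

What about the reaction energies, taken in that order? The starting point is a reaction energy in electronic energy between the separate, relaxed molecules of the two sides at B3LYP-D3(BJ)/def2-SVP in the gas phase that comes to -59.0 kcal/mol. Next comes a reaction energy in electronic energy between the separate, relaxed molecules of the two sides at B3LYP/def2-SVP//B3LYP-D3(BJ)/def2-SVP in the gas phase that comes to -50.5 kcal/mol. Then stands a reaction energy in electronic energy between the separate, relaxed molecules of the two sides at B3LYP-D3(BJ)/6-31G(d)//B3LYP-D3(BJ)/def2-SVP in the gas phase that comes to -60.0 kcal/mol. The fourth entry is a reaction energy in electronic energy between the separate, relaxed molecules of the two sides at M06-2X/def2-TZVP//B3LYP-D3(BJ)/def2-SVP in the gas phase that comes to -54.1 kcal/mol. The fifth and final entry is a reaction energy in electronic energy between the separate, relaxed molecules of the two sides at PBE0-D3(BJ)/def2-TZVP//B3LYP-D3(BJ)/def2-SVP in the gas phase that comes to -58.0 kcal/mol.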